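Start with what is drawn. The diene `[CH2:2]=[CH:6][CH:7]=[CH2:1]` carries only hydrogens: two methylene ends, C1 and C2, and two inner carbons, C6 and C7. Its partner `O=C1[CH:5]=[CH:8]CO1` is a five-membered ring with an ester group built into it. Of its two alkene carbons, C5 is attached to the carbonyl carbon and C8 to the ring methylene that leads on to the ring oxygen. Two bonds form, C2-C5 and C1-C8, and this gives `O=C1OC[C@@H:8]2[CH2:1][CH:7]=[CH:6][CH2:2][C@H:5]12`. In the product C6-C7 rises to a double bond while C2-C6, C1-C7 and C5-C8 drop to single bonds, and the reacting atoms pass through a ring of six atoms, endo.

From the structures alone, the forecaster reasoned that the carbonyl next to the alkene should help the addition along. It thought that one such group on an alkene tied into a ring would help only so much. The forecaster expected the diene to pay something for folding up, and it reasoned that this cost would count in a barrier taken from the free molecules. For the reaction energy, the forecaster argued that swapping two pi bonds for two sigma bonds should release a good deal of energy. It expected the ring fusion and the lost link between carbonyl and alkene to take some of that back.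

Now to energies, and their convention comes once: the level is ωB97M-V/def2-TZVP//B3LYP-D3(BJ)/def2-SVP in the gas phase and the energies are given in electronic energy, unless something else is named; a barrier is counted from the separated molecules. For the saddle point the calculation finds a barrier in electronic energy above the separated molecules at ωB97M-V/def2-TZVP//B3LYP-D3(BJ)/def2-SVP in the gas phase that comes to 20.0 kcal/mol. The blind forecast of 23.0 kcal/mol for the barrier in electronic energy above the separated molecules at ωB97M-V/def2-TZVP//B3LYP-D3(BJ)/def2-SVP in the gas phase was 3.0 kcal/mol too high. On the product side there is a reaction energy in electronic energy between the separate, relaxed molecules of the two sides at ωB97M-V/def2-TZVP//B3LYP-D3(BJ)/def2-SVP in the gas phase that comes to -43.7 kcal/mol. As to that energy, the blind forecast of -38.0 kcal/mol for the reaction energy in electronic energy between the separate, relaxed molecules of the two sides at ωB97M-V/def2-TZVP//B3LYP-D3(BJ)/def2-SVP in the gas phase was 5.7 kcal/mol too high.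

That barrier is only one way of quoting this saddle point. Zero-point energy is the vibrational energy that a molecule keeps even in its lowest state. With it included, going from electronic energy to electronic energy with zero-point energy at B3LYP-D3(BJ)/def2-SVP in the gas phase raises the barrier, counted from the separated molecules, by 2.1 kcal/mol. The enthalpy version is a barrier in enthalpy above the separated molecules at ωB97M-V/def2-TZVP//B3LYP-D3(BJ)/def2-SVP in the gas phase that comes to 21.1 kcal/mol. The free energy is another matter: going from electronic energy to free energy (harmonic, 1 atm) at B3LYP-D3(BJ)/def2-SVP in the gas phase raises the barrier, counted from the separated molecules, by 14.7 kcal/mol. Treating the low modes after Grimme leaves a barrier in free energy (low modes after Grimme, 1 atm) above the separated molecules at ωB97M-V/def2-TZVP//B3LYP-D3(BJ)/def2-SVP in the gas phase that comes to 35.0 kcal/mol. Changing the standard state as well yields a barrier in free energy (low modes after Grimme, 1 M) above the separated molecules at ωB97M-V/def2-TZVP//B3LYP-D3(BJ)/def2-SVP in the gas phase that comes to 33.1 kcal/mol.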